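Look at `C=[C:4]([CH:6]=O)/[C:5](O)=[CH:7]\N` with me and read off what sits where. C4 carries a terminal methylene group, the aldehyde carbon C6, and C5. C5 bears a hydroxyl group and is drawn with a double bond to C7, and C7 holds the amino group. Now look at the product, `C=[C:4]=[C:5](O)[CH:7](N)[CH:6]=O`. Where has the aldehyde gone? It sits on C7, next to the amino group. So the C4-C6 bond breaks and the C6-C7 bond forms: the formyl group moves from one end of the C4, C5, C7 chain to the other end. What happens to the chain itself? C5-C7 drops to a single bond, and C5-C4 rises to a double bond, which leaves C4 doubly bonded on both sides. At the saddle point the reacting atoms C4, C5, C7 and C6 form a ring of four atoms.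

How high is the barrier of this step, and how does the number depend on the level that is named with it? Before any energy you need the convention: the level is B3LYP-D3(BJ)/def2-SVP in the gas phase and the energies are given in electronic energy, unless something else is named; a barrier is counted from the minimum at the reactant end of the path. The saddle point and the minima on both sides were optimised there; every other level is a single point on those geometries.

Take the barriers one level after another: on the geometries optimised at B3LYP-D3(BJ)/def2-SVP, the saddle point's and those of the minima on both sides, the barrier in electronic energy above the minimum at the reactant end of the path in the gas phase comes to 71.6 kcal/mol at B3LYP-D3(BJ)/def2-SVP, 71.4 kcal/mol at B3LYP/def2-SVP, 68.4 kcal/mol at M06-2X/def2-TZVP and 68.8 kcal/mol at ωB97M-V/def2-TZVP.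

What of the reaction energy? At the level of the geometries the step has a reaction energy in electronic energy between the minima at the two ends of the path at B3LYP-D3(BJ)/def2-SVP in the gas phase that comes to 26.7 kcal/mol. With the dispersion term left out you find a reaction energy in electronic energy between the minima at the two ends of the path at B3LYP/def2-SVP//B3LYP-D3(BJ)/def2-SVP in the gas phase that comes to 25.7 kcal/mol. The third level yields a reaction energy in electronic energy between the minima at the two ends of the path at M06-2X/def2-TZVP//B3LYP-D3(BJ)/def2-SVP in the gas phase that comes to 21.0 kcal/mol, and the fourth a reaction energy in electronic energy between the minima at the two ends of the path at ωB97M-V/def2-TZVP//B3LYP-D3(BJ)/def2-SVP in the gas phase that comes to 20.6 kcal/mol.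

Now the shifts of the barrier, in the same order. What does the dispersion term do? Here, at B3LYP-D3(BJ)/def2-SVP, in electronic energy, the D3(BJ) dispersion term moves the barrier, counted from the minimum at the reactant end of the path, by 0.2 kcal/mol, which counts as about the same. Next, in electronic energy in the gas phase, the change from B3LYP-D3(BJ)/def2-SVP to M06-2X/def2-TZVP//B3LYP-D3(BJ)/def2-SVP lowers the barrier, counted from the minimum at the reactant end of the path, by 3.2 kcal/mol. Finally, in electronic energy in the gas phase, the change from B3LYP-D3(BJ)/def2-SVP to ωB97M-V/def2-TZVP//B3LYP-D3(BJ)/def2-SVP lowers the barrier, counted from the minimum at the reactant end of the path, by 2.8 kcal/mol.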